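`CC(C)(C)Oc1ccc(-[c:1]2[n:9][s:5][c:8](=O)[o:7]2)s1`

The bonds to be made and broken lie among C1, N9, S5, C8 and O7 in `CC(C)(C)Oc1ccc(-[c:1]2[n:9][s:5][c:8](=O)[o:7]2)s1>>CC(C)(C)Oc1ccc([C:1]#[N+:9][S-:5])s1.O=[C:8]=[O:7]`. As drawn, from left to right, this step is a loss of carbon dioxide from a 1,3,4-oxathiazol-2-one to a nitrile sulfide.

What is the starting molecule? It is a thiophene with two substituents, one on each of the two ring carbons joined to the thiophene sulfur. One substituent is a tert-butoxy group, bound through its oxygen. The other is a five-membered ring of C1, N9, S5, C8 and O7, attached to the thiophene through C1.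

What sits at the reacting atoms? C1 carries the thiophene carbon, N9 and O7. N9 is joined to C1 and S5, and S5 to N9 and C8. C8 links S5 to O7 and bears a carbonyl oxygen outside the ring. None of these five ring atoms carries a hydrogen.

Which bonds of the ring are lost? Two bonds break, C1-O7 and S5-C8. They stand on either side of C8-O7, and no new bond between separate atoms forms, so the ring comes apart into two fragments.

What do the two fragments become? C8, O7 and the carbonyl oxygen leave as carbon dioxide, `O=[C:8]=[O:7]`, and C8-O7 rises to a double bond. C1, N9 and S5 stay on the thiophene as `CC(C)(C)Oc1ccc([C:1]#[N+:9][S-:5])s1`. In this product C1-N9 is drawn as a triple bond, N9 bears a formal positive charge, and S5 is a terminal atom with a formal negative charge. The tert-butoxy group stands unchanged on both sides as drawn.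

Gas phase, electronic energies, barriers from the reactant at its lowest located minimum; the geometries come from B3LYP-D3(BJ)/def2-SVP. This step's barrier reads 33.2 kcal/mol at B3LYP-D3(BJ)/def2-SVP and 40.6 kcal/mol at ωB97M-V/def2-TZVP, a move by +7.4 kcal/mol. In its class, 97 steps computed alike, the same change comes to +7.5 kcal/mol in the median and to between +6.5 kcal/mol and +8.0 kcal/mol in eight of ten: this step lies inside that span. The barrier at B3LYP-D3(BJ)/def2-SVP with the class's median added came within 1.0 kcal/mol of the barrier at ωB97M-V/def2-TZVP in eight of ten or more of these steps: allow for as much on a next step of the class. Tried on this step: 40.7 kcal/mol expected, 40.6 kcal/mol found at ωB97M-V/def2-TZVP: off by 0.1 kcal/mol, inside the allowance.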